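`CCC[n:9]1[n:8][n:7][c:1](C(F)(F)F)[n:6]1`

Start with the substituents. A propyl group sits on N9. A trifluoromethyl group sits on C1. N6 lies between C1 and N9 and carries no group. N7 and N8 stand side by side and carry no group either. The ring has five atoms, four nitrogens and one carbon.

Here is the step: `CCC[n:9]1[n:8][n:7][c:1](C(F)(F)F)[n:6]1>>CCC[N-:9][N+:6]#[C:1]C(F)(F)F.[N:8]#[N:7]`.

The step drawn here, read from left to right, is a loss of dinitrogen from a 2,5-disubstituted tetrazole to a nitrile imine.

I read the bonds off the drawing. Two bonds must break: C1-N7 and N9-N8. N8 and N7 leave as dinitrogen. N9, N6 and C1 stay joined as a chain. That chain has a triple bond drawn between N6 and C1. N9 carries the formal negative charge. N6 carries the formal positive charge.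

What would one expect from these structures? The forecaster judged the nitrile imine to be a high-energy, charge-separated species. It reasoned that the released dinitrogen would only partly pay for this. The forecaster concluded that the step would be strongly uphill. It inferred the height of the barrier from this. The forecaster reasoned that N9-N8 would be the weaker of the two bonds. It expected N9-N8 to stretch first and C1-N7 to follow. The forecaster pictured a single transition state on a path in two stages. It reasoned that an uphill step should have a late transition state. It expected both bonds to be long there.

Now I walk the path. Barriers are counted from the minimum at the reactant end of the path; unless something else is named they are given in electronic energy, in the gas phase, at B3LYP-D3(BJ)/def2-SVP. The charges are IAO charges and the bond orders are of Wiberg's kind, in the IAO basis.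

I watch two bonds, C1-N7 and N9-N8. I start near the reactant end with these two: at 1% of the stretch of the path in which the bonds change the electronic energy at B3LYP-D3(BJ)/def2-SVP in the gas phase is 9.4 kcal/mol above the minimum at the reactant end of the path, with C1-N7 at 1.36 Å (bond order 1.32), N9-N8 at 1.43 Å (1.19).

Next I want the saddle point. Where does the transition state lie? The transition state comes at 64% of the stretch of the path in which the bonds change. The blind forecast that the transition state would be late holds: judged by how far the bond changes have come, the transition state is late.

How high is that saddle point? The calculation gives a 45.5 kcal/mol barrier in electronic energy above the minimum at the reactant end of the path at B3LYP-D3(BJ)/def2-SVP in the gas phase. Beside it stands a 53.3 kcal/mol barrier in electronic energy above the minimum at the reactant end of the path at ωB97M-V/def2-TZVP//B3LYP-D3(BJ)/def2-SVP in the gas phase. On the height, the blind forecast of 40.0 kcal/mol for the barrier in electronic energy above the minimum at the reactant end of the path at B3LYP-D3(BJ)/def2-SVP in the gas phase lies 5.5 kcal/mol under the calculated value.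

Which of N9-N8 and C1-N7 changes sooner? The blind forecast that N9-N8 would change before C1-N7 along the path holds: along the path N9-N8 changes before C1-N7. I pin that down with the midpoint of each bond. N9-N8 reaches half of its change at 29% of the stretch of the path in which the bonds change; C1-N7 reaches half of its change at 58% of that stretch.

Does the path run in one stage or in two? The blind forecast that the path would run in two stages does not hold: along the path the bonds change in one stage.

I go back to C1-N7 and N9-N8 once more. In the calculation, at 97% of the stretch of the path in which the bonds change the electronic energy at B3LYP-D3(BJ)/def2-SVP in the gas phase is 34.9 kcal/mol above the minimum at the reactant end of the path, with C1-N7 at 2.34 Å (bond order 0.09), N9-N8 at 2.52 Å (0.07).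

At 97% of that stretch the path is not yet at its end: the energy there lies 10.4 kcal/mol above the minimum at the product end of the path. The step carries a reaction energy of 24.5 kcal/mol in electronic energy between the minima at the two ends of the path at B3LYP-D3(BJ)/def2-SVP in the gas phase.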